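`CC(C)O/[CH:4]=[CH:7]\[CH2:2][O:8][C:9]#[N:3]>>CC(C)O[C@@H:4]([CH:7]=[CH2:2])[N:3]=[C:9]=[O:8]`

`C[Si](C)(C)C/[CH:4]=[CH:7]\[CH2:2][O:8][C:9]#[N:3]>>C[Si](C)(C)C[C@H:4]([CH:7]=[CH2:2])[N:3]=[C:9]=[O:8]`

The two reactions shown share their class: either one, taken from left to right as drawn, is a [3,3]-sigmatropic rearrangement of an allylic cyanate or thiocyanate to an isocyanate or isothiocyanate.

The single change between the two structures is the group on C4: isopropoxy in the isopropoxy member, (trimethylsilyl)methyl in the (trimethylsilyl)methyl member. The isopropoxy group is bound to C4 through its oxygen, the other group through its methylene carbon. On the left-hand side of each reaction stands an open-chain allylic cyanate: a chain of three carbons, C4, C7 and C2, with a double bond between C4 and C7 and the cyanate unit, made up of O8, C9 and N3, on C2. On the right-hand side stands an isocyanate: that unit is attached through N3 to C4, and C7 and C2 form a terminal vinyl group on the same carbon. The bond changes are identical in both reactions. The right-hand side has a new bond, N3-C4, and O8-C2 is lost. C9-O8 rises to a double bond, and C2-C7 rises to a double bond. N3-C9 drops from a triple to a double bond, and C7-C4 drops to a single bond. The changed group stands directly on an atom whose bonds change, on the left-hand side and on the right-hand side alike.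

For both members the reaction energy is taken between the reactant and the product, each at its lowest located minimum, right-hand side less left-hand side; neither the kind of energy nor the medium changes: each number is an electronic reaction energy in the gas phase; the same structures, those optimised at B3LYP-D3(BJ)/def2-SVP, are used at both levels; lower means further towards the negative; at 1.0 kcal/mol or less apart, two reaction energies are too close to call.

The isopropoxy member has a reaction energy of -21.4 kcal/mol at M06-2X/def2-TZVP, the (trimethylsilyl)methyl member one of -23.1 kcal/mol; the (trimethylsilyl)methyl member's reaction energy is the lower of the two, by 1.7 kcal/mol.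

The reaction energies at ωB97M-V/def2-TZVP are -23.0 kcal/mol (the isopropoxy member) and -24.6 kcal/mol (the (trimethylsilyl)methyl member); the difference comes to 1.6 kcal/mol, and the lower value belongs to the (trimethylsilyl)methyl member.

Run the (trimethylsilyl)methyl member's reaction forwards and the isopropoxy member's backwards, on paper: the energy of that exchange is the (trimethylsilyl)methyl member's reaction energy less the isopropoxy member's.

From M06-2X/def2-TZVP to ωB97M-V/def2-TZVP, -1.6 kcal/mol is the shift of the isopropoxy member's reaction energy and -1.5 kcal/mol that of the (trimethylsilyl)methyl member's; that takes the difference from -1.7 kcal/mol to -1.6 kcal/mol: a change of 0.1 kcal/mol.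

In this class, where 206 pairs of 148 reactions are counted, a reaction energy shifts by 1.7 kcal/mol in the median, a difference by 0.4 kcal/mol (sizes only); eight in ten differences change by 0.7 kcal/mol at most; a lower member can be named at M06-2X/def2-TZVP in 148 pairs: at ωB97M-V/def2-TZVP the same member is lower in 142, the other in none, and the call is too close in 6; this pair is part of that count.

On a further pair from this class, the difference at M06-2X/def2-TZVP is kept as the estimate at ωB97M-V/def2-TZVP, with 0.7 kcal/mol either way covering eight cases out of ten; in 142 of the 148 ranked pairs the lower member stays the same; for a single reaction energy the median shift is 1.7 kcal/mol, two times the difference's 0.4 kcal/mol or more; what is measured is the change of level, not the error of either level.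

In this pair the difference changes by 0.1 kcal/mol, within the rule's 0.7 kcal/mol; at M06-2X/def2-TZVP as at ωB97M-V/def2-TZVP, the lower reaction energy belongs to the (trimethylsilyl)methyl member.

How often such an estimate holds was counted on some computed cases of the class; for further cases it may hold less often.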